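`[H]/N=[C:5](\[C:7]#[CH:2])[CH3:9]`

The ring in which the bonds change has four atoms at the saddle point, C5, C2, C7 and C9, and the step runs `[H]/N=[C:5](\[C:7]#[CH:2])[CH3:9]>>[H]/N=[c:5]1\[cH:2][c:7]1[CH3:9]`. On the left, C5 is an imine carbon that carries the methyl carbon C9 and the alkyne carbon C7, and C2 is the terminal alkyne carbon with its hydrogen. Read across to the right: C9-C5 breaks, C9-C7 forms and C5-C2 forms, so the methyl group has shifted from C5 onto C7. The triple bond C7-C2 becomes a double bond, and C5, C2 and C7 now make a three-membered ring, with the imine nitrogen still on C5.

How high is the saddle point of this step, what is the energy of the whole change, and how far do those numbers differ from level to level? The saddle point and the minima on both sides were optimised at B3LYP-D3(BJ)/def2-SVP, and every other level used here is a single point on those same geometries. What follows is electronic energy at B3LYP-D3(BJ)/def2-SVP in the gas phase wherever nothing else is named, with each barrier counted from the minimum at the reactant end of the path. The climb to the saddle point comes out as a 79.4 kcal/mol barrier in electronic energy above the minimum at the reactant end of the path at B3LYP-D3(BJ)/def2-SVP in the gas phase. For the whole step, the calculation finds a 10.1 kcal/mol reaction energy in electronic energy between the minima at the two ends of the path at B3LYP-D3(BJ)/def2-SVP in the gas phase.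

Next comes B3LYP/def2-SVP, the same name with the dispersion term left out. The climb there is a 79.6 kcal/mol barrier in electronic energy above the minimum at the reactant end of the path at B3LYP/def2-SVP//B3LYP-D3(BJ)/def2-SVP in the gas phase. The whole step comes to a 9.8 kcal/mol reaction energy in electronic energy between the minima at the two ends of the path at B3LYP/def2-SVP//B3LYP-D3(BJ)/def2-SVP in the gas phase. At B3LYP-D3(BJ)/def2-SVP, in electronic energy, the D3(BJ) dispersion term moves the barrier, counted from the minimum at the reactant end of the path, by 0.3 kcal/mol, which counts as about the same.

Two levels remain, each with another functional name and another basis set name than the level of the geometries. Take one of the two. Its single point on the saddle point and the minima yields an 81.9 kcal/mol barrier in electronic energy above the minimum at the reactant end of the path at M06-2X/def2-TZVP//B3LYP-D3(BJ)/def2-SVP in the gas phase. For the whole step there is an 8.9 kcal/mol reaction energy in electronic energy between the minima at the two ends of the path at M06-2X/def2-TZVP//B3LYP-D3(BJ)/def2-SVP in the gas phase. Going from B3LYP-D3(BJ)/def2-SVP to M06-2X/def2-TZVP//B3LYP-D3(BJ)/def2-SVP, in electronic energy in the gas phase, raises the barrier, counted from the minimum at the reactant end of the path, by 2.5 kcal/mol.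

Now the other one. Its climb is an 81.9 kcal/mol barrier in electronic energy above the minimum at the reactant end of the path at ωB97M-V/def2-TZVP//B3LYP-D3(BJ)/def2-SVP in the gas phase. The whole step stands at an 11.1 kcal/mol reaction energy in electronic energy between the minima at the two ends of the path at ωB97M-V/def2-TZVP//B3LYP-D3(BJ)/def2-SVP in the gas phase. Going from B3LYP-D3(BJ)/def2-SVP to ωB97M-V/def2-TZVP//B3LYP-D3(BJ)/def2-SVP, in electronic energy in the gas phase, raises the barrier, counted from the minimum at the reactant end of the path, by 2.5 kcal/mol.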